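Question: for the cycloaddition `CO[C:1]1=[CH:3][CH:6]=[CH:7]C1.O=C[C:9](F)=[CH2:5]>>CO[C@@:1]12C[C@@H:7]([CH:6]=[CH:3]1)[C@:9](F)(C=O)[CH2:5]2`, how high is the barrier, how long are the two forming bonds at the saddle point, and where on the path does the transition state lie?

The forecaster reasoned that the methoxy group on C1 would act as a donor and push up the filled orbital of the ring compound. It reasoned that the largest share of that orbital would sit on the distant terminus C7. The aldehyde on C9 was thought to pull the empty orbital of the alkene down and to gather it on the unsubstituted carbon C5. The forecaster concluded that the best pairing would join C7 to C5, so the pairing asked about should cost extra energy. The forecaster argued that the exo arrangement would take away a stabilising contact of the carbonyl carbon, and that the fluorine on C9 would do little to activate the alkene. For the geometry, the forecaster judged that C5 would be the open and electrophilic site, so its new bond to C1 should be the more advanced of the two. The bond from C7 to the fully substituted C9 was expected to be the longer one. The forecaster inferred that the two distances would still be long and the ring only mildly deformed, so the saddle point should come early.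

Now the structures as drawn. To name the molecules, partner A is `CO[C:1]1=[CH:3][CH:6]=[CH:7]C1`, which bears C1, C3, C6 and C7, and partner B is `[CH2:5]=[C:9](F)C=O`, which bears C5 and C9. Partner A is a five-membered ring with the methoxy group on C1, and the chain of reacting carbons runs from C1 through C3 and C6 to C7. Partner B carries fluorine and the aldehyde group on C9, while C5 is a methylene end. C1-C5 forms and C7-C9 forms, so a bicyclic product `CO[C@:1]12[CH:3]=[CH:6][C@H:7](C1)[C@:9](F)(C=O)[CH2:5]2` results. C1-C3 drops to a single bond, C6-C7 drops to a single bond and C5-C9 drops to a single bond, while C3-C6 rises to a double bond. At the transition state the reacting atoms form a ring of six atoms, in the exo arrangement with the aldehyde carbonyl group s-cis to the C5-C9 double bond, and the path runs in one stage.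

The geometry comes next. The optimised saddle point has C1-C5 at 2.04 Å at the transition state. For this distance, the forecast of 2.15 Å for C1-C5 is 0.11 Å longer than the calculated value and counts as a hit. The other new contact appears as C7-C9 at 2.35 Å. The forecast of 2.40 Å for C7-C9 is 0.05 Å longer than the calculated value and counts as a hit. For reference, the finished bonds are C1-C5 at 1.57 Å at the product end of the path and C7-C9 at 1.58 Å.

How much bonding is present at these distances? A convention is needed here: by bond order is meant the Wiberg bond order in the IAO basis, by charge the IAO charge, at B3LYP-D3(BJ)/def2-SVP. In the calculation C1-C5 stands at 48% of its change in bond order at the transition state, and C7-C9 stands at 30% of its change in bond order. Over the pair, the two forming bonds have made 39% of their change in bond order on average. Concerning the place of the saddle point on the path, the blind forecast that the transition state would be early holds: this is an early transition state.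

The energy is the remaining item. Its convention: what follows is electronic energy at ωB97M-V/def2-TZVP on geometries from B3LYP-D3(BJ)/def2-SVP in the gas phase wherever nothing else is named, with each barrier counted from the separated molecules. At the level of the geometry the climb comes out as a barrier of 6.6 kcal/mol in electronic energy above the separated molecules at B3LYP-D3(BJ)/def2-SVP in the gas phase. That climb can be split into parts: the 18.7 kcal/mol of electronic energy to distort partner A, the 11.2 kcal/mol of electronic energy to distort partner B and the electronic interaction energy of -23.3 kcal/mol between them add up to the barrier of 6.6 kcal/mol in electronic energy above the separated molecules at B3LYP-D3(BJ)/def2-SVP in the gas phase. The product side is reached with a -29.6 kcal/mol reaction energy in electronic energy between the separate, relaxed molecules of the two sides at ωB97M-V/def2-TZVP//B3LYP-D3(BJ)/def2-SVP in the gas phase. The single-point energies on the same geometries yield a barrier of 12.6 kcal/mol in electronic energy above the separated molecules at ωB97M-V/def2-TZVP//B3LYP-D3(BJ)/def2-SVP in the gas phase. As to the height of the climb, the blind forecast of 17.0 kcal/mol for the barrier in electronic energy above the separated molecules at ωB97M-V/def2-TZVP//B3LYP-D3(BJ)/def2-SVP in the gas phase lies 4.4 kcal/mol over the calculated value.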